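`C[C:5](C)=[CH:1][CH2:7][O:4][S@@:2](=O)c1ccccc1F`

Look at the ring of five reacting atoms, C5, C1, C7, O4 and S2, in this step: `C[C:5](C)=[CH:1][CH2:7][O:4][S@@:2](=O)c1ccccc1F>>C[C:5](C)([CH:1]=[CH2:7])[S:2](=O)(c1ccccc1F)=[O:4]`. The step drawn here, read from left to right, is a [2,3] rearrangement of an allyl sulfinate to an allyl sulfone. Walk round the ring with me. In the reactant, S2 holds O4 by a single bond, O4 is bonded to the methylene carbon C7, C7 is joined to C1, and C1 is doubly bound to C5, the carbon with the two methyl groups. What has to change? C5-S2 forms, and C7-O4 breaks. C1-C7 rises to a double bond, C5-C1 drops to a single bond, and O4-S2 rises to a double bond. The fluorophenyl group stays on S2 in both structures, and the two methyl groups stay on C5.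

Now, how high is the barrier of this step? From where do you count it? And what happens to the number when the method changes? Keep those questions open while we fix the terms: the level is ωB97M-V/def2-TZVP//B3LYP-D3(BJ)/def2-SVP in the gas phase, the energies are given in electronic energy and a barrier is counted from the reactant at its lowest located minimum, unless something else is named. For this rearrangement the calculation finds a barrier that comes to 32.6 kcal/mol above the reactant at its lowest located minimum, in electronic energy at ωB97M-V/def2-TZVP//B3LYP-D3(BJ)/def2-SVP in the gas phase.

So where does the count start? You have one molecule here, with no second partner to separate from, so the choice lies between minima of the reactant. Take the minimum at the reactant end of the path as your starting point, and you have a barrier that comes to 32.6 kcal/mol above the minimum at the reactant end of the path, in electronic energy at ωB97M-V/def2-TZVP//B3LYP-D3(BJ)/def2-SVP in the gas phase.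

What about the method? Hold the structures fixed and change only the level used for the energy. One set of structures, the saddle point and the minima on both sides as optimised at B3LYP-D3(BJ)/def2-SVP, gives a barrier in electronic energy above the reactant at its lowest located minimum in the gas phase of 30.7 kcal/mol at B3LYP-D3(BJ)/def2-SVP, 28.1 kcal/mol at PBE0-D3(BJ)/def2-TZVP, 34.9 kcal/mol at ωB97X-D/6-311+G(d,p) and 32.6 kcal/mol at ωB97M-V/def2-TZVP. Next, measure two of these against the level that produced the geometries. From B3LYP-D3(BJ)/def2-SVP to PBE0-D3(BJ)/def2-TZVP//B3LYP-D3(BJ)/def2-SVP the barrier, counted from the reactant at its lowest located minimum, falls by 2.6 kcal/mol; both barriers are in electronic energy in the gas phase. From B3LYP-D3(BJ)/def2-SVP to ωB97X-D/6-311+G(d,p)//B3LYP-D3(BJ)/def2-SVP the barrier, counted from the reactant at its lowest located minimum, rises by 4.2 kcal/mol; both barriers are in electronic energy in the gas phase.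

Where does the step lead? It ends in the sulfone `[CH2:7]=[CH:1][C:5](C)(C)[S:2](=O)(=[O:4])c1ccccc1F`, with S2 now bonded to C5. One calculation has a reaction energy that comes to 5.2 kcal/mol between the minima at the two ends of the path, in electronic energy at B3LYP-D3(BJ)/def2-SVP in the gas phase. Another has a reaction energy that comes to -7.2 kcal/mol between the minima at the two ends of the path, in electronic energy at ωB97M-V/def2-TZVP//B3LYP-D3(BJ)/def2-SVP in the gas phase.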